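`C[C@H:2]1[CH:3]=[C:9](c2c(F)c(F)c(F)c(F)c2F)[O:4]1`

The bonds to deal with are O4-C2, O4-C9, C3-C2 and C9-C3, and all four can be found in this drawing: `C[C@H:2]1[CH:3]=[C:9](c2c(F)c(F)c(F)c(F)c2F)[O:4]1>>C/[CH:2]=[CH:3]/[C:9](c1c(F)c(F)c(F)c(F)c1F)=[O:4]`. As drawn, from left to right, this step is a four-electron ring opening of a 2H-oxete.

Start with the left-hand side, the way you would read any structure handed to you. It is a four-membered ring of three carbons and one oxygen. Going round the ring, the atoms are C2, C3, C9 and O4, and O4 is joined to both C9 and C2. The drawn double bond lies between C3 and C9, so O4 sits on an alkene carbon on one side and on a saturated carbon on the other.

The right-hand side has no ring of that kind left. It is an open-chain ketone. C9 is the carbonyl carbon, O4 is the carbonyl oxygen, and C3 and C2 are the two carbons of an alkene attached to the carbonyl carbon. That alkene is drawn trans.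

Now the bookkeeping, bond by bond. O4-C2 breaks, and it is the one bond in the drawing that is lost outright. O4-C9 rises to a double bond. C3-C2 rises to a double bond. C9-C3 drops to a single bond. No connection appears between atoms that were apart on the left. The atom count is the same on both sides, and no reagent or second molecule is drawn. Neither structure carries a formal charge.

Next, what each of these atoms carries. C2 bears a methyl group and one hydrogen, and it is drawn as a stereocentre in the ring. On the right, C2 is an alkene carbon with that same methyl group and hydrogen, and the stereocentre is gone. C3 bears one hydrogen on both sides. C9 bears a pentafluorophenyl group: a benzene ring with a fluorine on each of the five positions other than the carbon bonded to C9, which puts two fluorines on the carbons next to that point of attachment. O4 bears nothing else; on the right it is bonded to C9 alone.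

Counted from the minimum at the reactant end of the path, the energies are electronic, at B3LYP-D3(BJ)/def2-SVP in the gas phase; how far a bond has come is measured by the share made of its change in Wiberg bond order from end to end of the path. This step's barrier is 23.5 kcal/mol and its reaction energy -24.8 kcal/mol. At the saddle point O4-C2 measures 1.97 Å (bond order 0.51). 47%: so far the breaking bond has come at the saddle point; over 209 steps of the class, computed alike, the median is 48%, and the middle eight tenths run from 45% to 57%: this step lies inside that span. Up to a reaction energy of -27.6 kcal/mol, their median, these steps make up the more downhill half, with saddle points at a median of 48%; the other half at 50%: in this class the two halves do not part clearly; this step is of the less downhill half. Its class beside two others computed alike, in the order of their median reaction energies; each gives that median and the median of how far the bonds have come at the saddle points: an intramolecular Diels-Alder reaction, 166 steps: -36.3 kcal/mol, 35%; this step's class, 209 steps: -27.6 kcal/mol, 48%; a retro-hetero-Diels-Alder loss of carbon dioxide from a 3,6-dihydro-2-pyranone to a diene, 409 steps: -0.4 kcal/mol, 53%.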